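The cyclobutanone `C[Si](C)(C)C[C@@H:1]1[CH2:5][C:8](=O)[CH2:2]1` bears a carbonyl group at C8 and a trimethylsilylmethyl group at C1, the ring carbon that has no bond to C8. The reaction as drawn is `C[Si](C)(C)C[C@@H:1]1[CH2:5][C:8](=O)[CH2:2]1>>C[Si](C)(C)C[CH:1]=[CH2:2].O=[C:8]=[CH2:5]`. As drawn, from left to right, this step is a [2+2] cycloreversion of a cyclobutanone to a ketene and an alkene. The four ring atoms run in the sequence C1, C5, C8, C2, and C2 is bonded back to C1. C2 and C5 are methylene carbons, each standing between C1 and C8. C1 carries one hydrogen and, outside the ring, the methylene carbon that links it to silicon; three methyl groups complete the silicon centre. C8 carries no hydrogen: its neighbours are the oxygen and the two ring carbons C2 and C5. None of the bonds that change involves silicon, its methyl groups, the linking methylene carbon or the carbonyl oxygen, which stays on C8. Two bonds break, C5-C1 and C2-C8, and these two ring bonds share no atom. The remaining ring bonds, C5-C8 and C1-C2, are single in the reactant, and each rises to a double bond. No hydrogen changes its place, and no bond forms between atoms that were unbonded in the reactant. The products have no ring. The ketene `O=[C:8]=[CH2:5]` has its new double bond between C5 and C8, with C5 now a methylene end and C8 bonded to C5 and oxygen alone. The alkene `C[Si](C)(C)C[CH:1]=[CH2:2]` has its new double bond between C1 and C2, with the trimethylsilylmethyl group and one hydrogen on C1 and two hydrogens on C2. B3LYP-D3(BJ)/def2-SVP, gas phase, for energies, geometries and harmonic frequencies alike; in this class one molecule passes through the saddle point, and both barriers count from the reactant at its lowest located minimum. Added here is the change in zero-point energy, the energy that a molecule's vibrations keep even at absolute zero. A correction of -1.8 kcal/mol leads from 41.2 kcal/mol in electronic energy to 39.4 kcal/mol with zero-point energy. Over 44 counted reactions of the class: a median of -2.2 kcal/mol, -2.6 kcal/mol to -2.0 kcal/mol for four in five. For a further reaction of the class: its electronic barrier less 2.2 kcal/mol, margin 0.4 kcal/mol: enough in at least four of five counted reactions. Here: 39.0 kcal/mol with the median correction, 39.4 kcal/mol by the calculation: 0.4 kcal/mol apart, inside the margin.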